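Take the bonds that have to be made and broken in this reaction, and read them off the atom labels: `CC[C:5](C)=[N+:3]=[N-:7].[CH:2]#[CH:8]>>CC[C@@:5]1(C)[N:3]=[N:7][CH:8]=[CH:2]1`. The step drawn here, read from left to right, is a 1,3-dipolar cycloaddition of a diazo compound to an alkyne. Which bonds are made? C5-C2 and N7-C8, two new bonds, each joining an atom of one molecule to an atom of the other. Which bonds are broken? None outright: the other two bonds that change each remain a bond between the same two atoms.

Now look at each molecule by itself. The diazo compound is `CC[C:5](C)=[N+:3]=[N-:7]`, and you can read its three reacting atoms in a row: C5, N3, N7. C5 carries a methyl group, an ethyl group and a double bond to N3. N3 carries the formal positive charge and, as drawn, a double bond to N7. N7 stands at the end of the row and carries the formal negative charge. What about the other molecule? It is acetylene, `[CH:2]#[CH:8]`: C2 and C8 joined by a triple bond, with one hydrogen on each and nothing else.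

Which atom goes to which? C5, the carbon end of the diazo unit, takes C2, and N7, the nitrogen end, takes C8. What becomes of the old bonds? C5-N3 drops to a single bond. C2-C8 drops from a triple to a double bond. N3-N7 is drawn as a double bond on both sides of the arrow. At the saddle point the reacting atoms form a ring of five atoms.

And the product, `CC[C@:5]1(C)[CH:2]=[CH:8][N:7]=[N:3]1`? What is new in it is a five-membered ring of C5, N3, N7, C8 and C2, with no formal charges left. C5 now bears four single bonds, to the methyl group, the ethyl group, N3 and C2, and the drawing gives it a defined configuration. C2 and C8 each keep their one hydrogen.

Counted from the separated molecules; in this class two molecules meet at the saddle point; all at B3LYP-D3(BJ)/def2-SVP, geometries and harmonic frequencies too, as ideal gases at 298.15 K and 1 atm each. The Gibbs free energy of activation is the electronic barrier plus the changes in zero-point energy and thermal enthalpy, plus the entropy term, which is minus the temperature times the change in entropy. This reaction's barrier: 8.7 kcal/mol in electronic energy, 20.3 kcal/mol in free energy; the correction is +11.6 kcal/mol. Two molecules become one unit at the saddle point, so free motion turns into vibration: the entropy term alone comes to +11.4 kcal/mol. Four in five of 227 counted reactions of the class show a correction from +11.6 kcal/mol to +14.4 kcal/mol, median +12.8 kcal/mol; here it lies at the lower end of that range. For a further reaction of the class: its electronic barrier plus 12.8 kcal/mol, margin 1.6 kcal/mol: enough in at least four of five counted reactions. Here: 21.5 kcal/mol by the sum, 20.3 kcal/mol by the calculation: 1.2 kcal/mol apart, inside the margin.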